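`CO[C:8](C)([NH2:2])[CH2:3]O.[NH:7]=[CH2:6]`

C3-C6 and N7-H2 have to form, C3-C8 and H2-N2 have to break, and the drawn reaction carries the labels of their non-hydrogen atoms: `CO[C:8](C)([NH2:2])[CH2:3]O.[NH:7]=[CH2:6]>>[H]/[N:2]=[C:8](\C)OC.O[CH2:3][CH2:6][NH2:7]`. The class of this step gathers steps that start from two molecules, drawn from a public data set and recomputed at one level, in each of which, as here, a carbon-carbon bond forms, a hydrogen-nitrogen bond forms, a carbon-carbon bond breaks, a hydrogen-nitrogen bond breaks, a carbon-nitrogen single bond becomes a double bond and a carbon-nitrogen double bond becomes a single bond. Of a structure only the changing bonds, and which of them have an atom in common, decide on membership; 10 non-hydrogen atoms is the largest member's size. One molecule is built round a saturated carbon, C8, which carries a methoxy group, a methyl group, an amino group through N2 and a hydroxymethyl group through C3. The other molecule is methanimine, with C6 doubly bonded to N7; C6 bears two hydrogens and N7 bears one. On the amino group, N2 bears two hydrogens, and H2 is the one that changes partner. C3-C8 breaks and C3-C6 forms, and the hydroxymethyl carbon C3 passes from C8 to C6. H2-N2 breaks and N7-H2 forms, with H2 passing from N2 to N7. C8-N2 rises to a double bond and C6-N7 drops to a single bond. At the saddle point the reacting atoms C8, C3, C6, N7, H2 and N2 form a ring of six atoms. Two molecules come out: an imidate in which C8 holds N2 by a double bond and N2 bears one hydrogen, and ethanolamine, whose new carbon chain joins C3 to C6 and whose N7 now bears two hydrogens. One level throughout, B3LYP-D3(BJ)/def2-SVP, gas phase, geometries and harmonic frequencies included; in this class two molecules meet at the saddle point; each barrier is taken from the separated molecules. A barrier with zero-point energy is the electronic barrier plus the change in the energy that vibrations retain at absolute zero. In electronic energy the barrier is 59.1 kcal/mol, with zero-point energy 58.3 kcal/mol: this step's correction comes to -0.8 kcal/mol. 91 of this class's steps give a median correction of -1.6 kcal/mol; their middle four fifths span -3.0 kcal/mol to -0.1 kcal/mol; the step told here lies inside that range. The rule to carry over: electronic barrier less 1.6 kcal/mol gives the barrier with zero-point energy, within 1.5 kcal/mol for at least four in five counted steps. Here: 59.1 kcal/mol less 1.6 kcal/mol leaves 57.5 kcal/mol, against 58.3 kcal/mol computed: 0.8 kcal/mol apart, inside the margin. B3LYP-D3(BJ)/def2-SVP puts this step's electronic barrier too low: on the same geometries ωB97M-V/def2-TZVP gives 70.1 kcal/mol.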